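In `[N-:9]=[N+:2]=[O:1].C1COC(C[C:8]#[CH:4])O1>>C1COC(C[c:8]2[n:9][n:2][o:1][cH:4]2)O1`, two bonds have to be made, O1-C4 and N9-C8, and none has to be broken outright. As drawn, from left to right, this step is a 1,3-dipolar cycloaddition of nitrous oxide to an alkyne.

Let us walk along the structures. O1 is the oxygen end of the three-atom chain, N2 is its middle atom and N9 is its terminal nitrogen. C4 is the alkyne carbon that carries the hydrogen, and C8 is the alkyne carbon that carries the methylene link to the ring with two oxygens. O1 goes to C4 and N9 goes to C8, so the two ends of the chain close onto the alkyne and a new five-membered ring appears, made of O1, N2, N9, C8 and C4. O1-N2, N2-N9 and C4-C8 remain as ring bonds in the drawn product. The methylene link and the ring with two oxygens stand alike on both sides.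

At the saddle point the reacting atoms form a ring of five atoms. We have that saddle point and the minima on both sides optimised at B3LYP-D3(BJ)/def2-SVP in the gas phase, and every other level here is a single point on those geometries. So we put two questions on the board. How far does the barrier differ from level to level, and how high is it at each one?

For what comes next, unless something else is named, barriers are counted from the separated molecules and given in electronic energy, in the gas phase, at B3LYP-D3(BJ)/def2-SVP.

We begin with the level whose name stands closest to the geometry's own. Here the calculation finds that set against B3LYP-D3(BJ)/def2-SVP, B3LYP/def2-SVP//B3LYP-D3(BJ)/def2-SVP raises the barrier, counted from the separated molecules, by 3.2 kcal/mol; both barriers are in electronic energy in the gas phase. For the next level, with another functional and another basis set, set against B3LYP-D3(BJ)/def2-SVP, M06-2X/6-31G(d)//B3LYP-D3(BJ)/def2-SVP raises the barrier, counted from the separated molecules, by 3.6 kcal/mol; both barriers are in electronic energy in the gas phase. The third level has a functional and a basis set of its own, and for it set against B3LYP-D3(BJ)/def2-SVP, ωB97X-D/def2-TZVP//B3LYP-D3(BJ)/def2-SVP raises the barrier, counted from the separated molecules, by 7.7 kcal/mol; both barriers are in electronic energy in the gas phase.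

Now the barriers themselves. As computed, on the geometries optimised at B3LYP-D3(BJ)/def2-SVP, the saddle point's and those of the minima on both sides, the barrier in electronic energy above the separated molecules in the gas phase comes to 23.6 kcal/mol at B3LYP-D3(BJ)/def2-SVP, 26.8 kcal/mol at B3LYP/def2-SVP, 27.2 kcal/mol at M06-2X/6-31G(d) and 31.3 kcal/mol at ωB97X-D/def2-TZVP.

The other end of the path remains, the ring product set against the two reactants. What does each level give there? The calculation gives a reaction energy of -46.0 kcal/mol in electronic energy between the separate, relaxed molecules of the two sides at B3LYP-D3(BJ)/def2-SVP in the gas phase, and beside it stands a reaction energy of -42.7 kcal/mol in electronic energy between the separate, relaxed molecules of the two sides at B3LYP/def2-SVP//B3LYP-D3(BJ)/def2-SVP in the gas phase. The remaining two entries on our board are a reaction energy of -52.5 kcal/mol in electronic energy between the separate, relaxed molecules of the two sides at M06-2X/6-31G(d)//B3LYP-D3(BJ)/def2-SVP in the gas phase and a reaction energy of -43.6 kcal/mol in electronic energy between the separate, relaxed molecules of the two sides at ωB97X-D/def2-TZVP//B3LYP-D3(BJ)/def2-SVP in the gas phase.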